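The forecaster could see the drawn structures, the bonds that change, the level and the medium, and no number from the calculation. The step as drawn is `C/[N+:7]([CH2-:5])=[CH:3]/[C:6](C)=O.C/[CH:2]=[CH:1]/OC(F)(F)F>>C[N:7]1[CH2:5][C@H:2](C)[C@@H:1](OC(F)(F)F)[C@@H:3]1[C:6](C)=O`. As drawn, from left to right, this step is a 1,3-dipolar cycloaddition of an azomethine ylide to an alkene. Partner A is `[CH2-:5]/[N+:7](C)=[CH:3]\[C:6](C)=O`, which bears C3, C5, C6 and N7, and partner B is `C/[CH:2]=[CH:1]/OC(F)(F)F`, which bears C1 and C2.

Reading the drawing like any synthetic chemist, N7 stands between the two carbon ends of partner A and carries a methyl group. C5 is a plain methylene end, and C3 carries the acetyl group. On partner B, C1 carries the trifluoromethoxy group and C2 carries a methyl group. Two bonds form, C3-C1 and C5-C2. The product is a five-membered ring containing one nitrogen.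

The forecaster reasoned that the three fluorines would pull density away from the oxygen, so the alkene should be only mildly polarized. It reasoned that such a poor donor would leave the alkene not especially activated, which should push the barrier up. The forecaster reasoned as well that this kind of dipole would react readily, and that the complex would already hold the partners stacked. The forecaster inferred a barrier from these two arguments. The forecaster expected C5-C2 to be the shorter of the two new bonds, since a plain methylene end would meet a carbon carrying only a methyl group. C3-C1 should be the longer, since the acetyl group would spread the charge at C3 and the trifluoromethoxy group would stand on C1. The forecaster judged that the transition state would lie early on the path.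

Now to the calculation. In it, along the path the bonds change in one stage. What a chemist wants to know next is how high the climb is. Energies are given in electronic energy at ωB97M-V/def2-TZVP//B3LYP-D3(BJ)/def2-SVP in the gas phase and a barrier is counted from the complex of the two partners, unless something else is named. The calculation gives a barrier that comes to 12.7 kcal/mol in electronic energy above the complex of the two partners at ωB97M-V/def2-TZVP//B3LYP-D3(BJ)/def2-SVP in the gas phase. The blind forecast of 13.0 kcal/mol for the barrier in electronic energy above the complex of the two partners at ωB97M-V/def2-TZVP//B3LYP-D3(BJ)/def2-SVP in the gas phase lies 0.3 kcal/mol over the calculated value and counts as a hit.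

Next comes the cost of bending each partner into its shape for the crossing. The electronic distortion energy of partner A at B3LYP-D3(BJ)/def2-SVP in the gas phase, 11.4 kcal/mol, and that of partner B, 10.8 kcal/mol, are about the same. Against these costs stands an electronic interaction energy of -22.5 kcal/mol between the two distorted partners at the transition state at B3LYP-D3(BJ)/def2-SVP in the gas phase. For the whole step, the computed result is a reaction energy that comes to -48.9 kcal/mol in electronic energy between the minima at the two ends of the path at ωB97M-V/def2-TZVP//B3LYP-D3(BJ)/def2-SVP in the gas phase.

Now to the two new bonds. The optimised structure has C3-C1 measuring 2.48 Å at the transition state. The forecast of 2.40 Å for C3-C1 is 0.08 Å shorter than the calculated value and counts as a hit. The same structure has C5-C2 measuring 2.20 Å. The forecast of 2.20 Å for C5-C2 is exactly the calculated value and counts as a hit. The finished ring has C3-C1 measuring 1.54 Å at the product end of the path and C5-C2 measuring 1.55 Å.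

For bonding and charge, the charges are IAO charges and the bond orders are of Wiberg's kind, in the IAO basis, at B3LYP-D3(BJ)/def2-SVP. The two carbon ends of partner A come next. At C3 the calculation has -0.25 e on C3 at the reactant end of the path, then -0.18 e on C3 at the transition state. At C5 it has -0.24 e on C5 at the reactant end of the path, then -0.20 e on C5 at the transition state. On partner B, C1 has 0.02 e on C1 at the reactant end of the path, then 0.01 e on C1 at the transition state. C2 has -0.13 e on C2 at the reactant end of the path, then -0.16 e on C2 at the transition state.

Inside the partners, the optimised structure shows a C1-C2 bond order of 1.52, a C3-C6 bond order of 1.16 and a C5-N7 bond order of 1.34. The new bonds have a C3-C1 bond order of 0.24 and a C5-C2 bond order of 0.37. C3-C1 has made 24% of its change in bond order, and C5-C2 has made 38% of its change in bond order. The two forming bonds have made 31% of their change in bond order on average. The blind forecast that the transition state would be early holds: this is an early transition state.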